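Every bond of this amide stays in place across the step, and the furan ring with its nitro group and the quinoline ring system keep their connections on both sides. The molecule is `c1c[c:4](c2ncccc2c1)[NH:3][C:1]([c:6]1ccc([N+]([O-])=O)[o:2]1)=[O:5]`. Behind both energies and geometries stands a neural network potential named OrbMol v2. The carbonyl carbon C1 joins the furan at C6 and carries O5, while N3 joins C1 to the quinoline at C4 and carries H3. What happens here is a rotation about the carbon-nitrogen bond in an N-aryl amide. The furan oxygen O2 is bonded to C6, and the ring nitrogen of the quinoline is bonded to the fusion carbon beside C4.

The drawing leaves several matters open. Which group on N3 stands on the side of O5 at each end of the turn? What do the torsions about C1-N3 read along the way? How far does that bond stretch, and does N3 stay in one plane at the top? What happens to the contact between H3 and O2? What does the turn cost in energy, in each direction?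

In the starting form C4 stands on the side of O5, and in the final form H3 does. The torsions trace the path between these ends. The torsion O5-C1-N3-H3 reads 70° at the top of the barrier, against about 180° in the starting form and about 20° in the final form. The torsion O5-C1-N3-C4 reads -66° at the top of the barrier, against about 0° in the starting form and about -165° in the final form. At the top of the barrier both groups on N3 lean toward O5, one on each face of the carbonyl plane. The bonds around the carbonyl carbon and the angles at nitrogen come next. C1-N3 goes from 1.35 Å through 1.42 Å at the top of the barrier to 1.36 Å. The angle sum at N3 moves from 360° through about 345° at the top of the barrier to 360°. In the starting form C1-O5 is 1.22 Å, at the top of the barrier 1.20 Å, in the final form 1.21 Å. At the top of the barrier C1-C6 reads 1.47 Å; it is 1.49 Å in the starting form and 1.49 Å in the final form. The contact H3···O2 is 2.3 Å in the starting form, 3.4 Å at the top of the barrier and 3.8 Å in the final form. OrbMol v2 was fitted to ωB97M-V in def2-TZVPD. The energies belong to these same three points. Numbers mean gas-phase electronic energy, counted from the starting form. The turn from the starting form meets a barrier of 19.0 kcal/mol. The barrier rests on one starting conformer. The second minimum sits 8.1 kcal/mol above the first. The final form faces a barrier of 10.9 kcal/mol for the way back. Just one of the two paths over the top was computed.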